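`CC(=O)[C:2]#[N+:5][S-:1].COC[C:3]#[N:4]`

An acetyl group sits on C2 of `CC(=O)[C:2]#[N+:5][S-:1]`, and a methoxymethyl group sits on C3 of `COC[C:3]#[N:4]`; the right side of the step is `COC[c:3]1[s:1][n:5][c:2](C(C)=O)[n:4]1`. The step drawn here, read from left to right, is a 1,3-dipolar cycloaddition of a nitrile sulfide to a nitrile.

The acetyl-bearing molecule is a nitrile sulfide: C2 is triple-bonded to N5, and N5 is bonded to S1, with a formal positive charge on N5 and a formal negative charge on S1. Its partner is methoxyacetonitrile, a neutral nitrile with C3 triple-bonded to N4 and a methylene group between C3 and the methoxy oxygen. S1 and N4 carry no group at all. The product is a neutral thiadiazole, a five-membered ring that runs S1, N5, C2, N4, C3 and back to S1. Two bonds are new on the product side: C2-N4 joins the nitrile sulfide's carbon to the nitrile's nitrogen, and S1-C3 joins its sulfur to the nitrile's carbon. The drawing shows no bond lost outright. What is gone is two triple bonds: C2-N5 and N4-C3 are ring bonds on the right, each a double bond in a Kekulé drawing of the ring. Both formal charges are gone as well.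

The comparison is of electronic energies in the gas phase; by reaction energy is meant the difference between the separate, relaxed molecules of the two sides; both levels are run on one set of geometries, from B3LYP-D3(BJ)/def2-SVP. This step's reaction energy reads -56.7 kcal/mol at M06-2X/def2-TZVP and -61.9 kcal/mol at ωB97M-V/def2-TZVP; the shift is -5.2 kcal/mol. In this class, with 61 steps counted, the shift has its median at -5.0 kcal/mol; -5.6 kcal/mol to -4.2 kcal/mol holds eight of ten; among those counted, this step lies inside that span. For a further step of this class, its reaction energy at M06-2X/def2-TZVP less 5.0 kcal/mol stands for the one at ωB97M-V/def2-TZVP, usually to within 0.8 kcal/mol (how far the span above reaches from its median); the margin is on the shift between the two levels alone, not on how accurate either level is. For this step the rule yields -56.7 kcal/mol less 5.0 kcal/mol, that is -61.7 kcal/mol; the value computed at ωB97M-V/def2-TZVP is -61.9 kcal/mol, a gap of 0.2 kcal/mol, inside the margin.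

How often such an estimate holds was counted on some computed cases of the class; for further cases it may hold less often.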